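Start with the acetyl partner, `C/[N+:7]([CH2-:2])=[CH:6]/[C:10](C)=[O:1]`. N7 stands in the middle with a formal plus charge and a methyl group, and the bare methylene end C2 carries the formal minus charge. On the other side of N7 lies C6, which holds the acetyl group through C10. The alkene is `N#CC[CH:9]=[CH2:8]`: C8 is its bare end, and C9 holds a cyanomethyl group, with the cyano group one carbon away from C9. The step as drawn is `C/[N+:7]([CH2-:2])=[CH:6]/[C:10](C)=[O:1].N#CC[CH:9]=[CH2:8]>>C[N:7]1[CH2:2][C@@H:9](CC#N)[CH2:8][C@@H:6]1[C:10](C)=[O:1]`. Two bonds must form, C6-C8 and C2-C9, and N7, C2, C9, C8 and C6 then make a ring of five. The second member starts from `C/[N+:7]([CH2-:2])=[CH:6]/C`, the same dipole with a methyl group on C6, and it meets the same alkene. The one change sits on C6, an atom that gets a new bond.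

From these structures the forecaster reasoned that the alkene would be an ordinary partner. It reasoned that the cyano group would withdraw only weakly through the saturated carbon. The dipole was thought to push electrons into the alkene. The forecaster expected the methyl group to leave the dipole electron-rich and eager to react. It argued that the carbonyl at C10 would draw charge out of the dipole and steady it before the reaction. The forecaster expected the methyl member to have the lower barrier, and it guessed a figure for the gap.

Energies are given in electronic energy at ωB97M-V/def2-TZVP//B3LYP-D3(BJ)/def2-SVP in the gas phase and a barrier is counted from the separated molecules, unless something else is named. On the two barriers, the blind forecast that the methyl member would have the lower barrier holds: the barrier in electronic energy above the separated molecules at ωB97M-V/def2-TZVP//B3LYP-D3(BJ)/def2-SVP in the gas phase for the acetyl member, 4.4 kcal/mol, is higher than that for the methyl member, -0.3 kcal/mol. The blind forecast of 3.0 kcal/mol for the gap by which the methyl member would lie below the other, both barriers taken in electronic energy above the separated molecules at ωB97M-V/def2-TZVP//B3LYP-D3(BJ)/def2-SVP in the gas phase, came out 1.7 kcal/mol too small, which counts as a hit. Going from the acetyl member to the methyl member, the barrier in electronic energy above the separated molecules at ωB97M-V/def2-TZVP//B3LYP-D3(BJ)/def2-SVP in the gas phase of the methyl member lies 4.7 kcal/mol below that of the acetyl member.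

Next come the two transition states, and the place to begin is the bond that C6 itself makes to the alkene. Bond orders are Wiberg bond orders in the IAO basis, at B3LYP-D3(BJ)/def2-SVP. For C6-C8, the two members are about the same in the C6-C8 distance and the share of its change in bond order that C6-C8 has made, all at the transition state.

The other new bond starts from C2, across N7 from the changed group. In distance, C2-C9 at the transition state of the acetyl member, 2.24 Å, is shorter than that bond at the transition state of the methyl member, 2.51 Å. In bond order, the share of its change in bond order that C2-C9 has made at the transition state of the methyl member, 23%, is smaller than that at the transition state of the acetyl member, 37%.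

Each member can also be read on its own. In the acetyl member, C2-C9 at the transition state of the acetyl member, 2.24 Å, is shorter than C6-C8, 2.43 Å. In the methyl member, C6-C8 at the transition state of the methyl member, 2.43 Å, is shorter than C2-C9, 2.51 Å, and C6-C8 and C2-C9 are about equally far along at the transition state of the methyl member. Along the path, the transition state is early in both members.

The products are `CC(=O)[C@H]1C[C@H](CC#N)CN1C` and `C[C@H]1C[C@H](CC#N)CN1C`, and where the step ends is the next thing to ask. The reaction energy in electronic energy between the separate, relaxed molecules of the two sides at ωB97M-V/def2-TZVP//B3LYP-D3(BJ)/def2-SVP in the gas phase for the acetyl member, -57.1 kcal/mol, is higher than that for the methyl member, -73.2 kcal/mol. Back to the barriers for a moment: the barrier in electronic energy above the separated molecules at B3LYP-D3(BJ)/def2-SVP in the gas phase for the acetyl member, -0.1 kcal/mol, is higher than that for the methyl member, -3.8 kcal/mol.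

And the C2-C9 distance beside the barrier?

In this pair the lower barrier in electronic energy above the separated molecules at ωB97M-V/def2-TZVP//B3LYP-D3(BJ)/def2-SVP in the gas phase goes with the longer C2-C9 distance at the transition state.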